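How high is the barrier for the step in which a copper hydride adds across an alkene? A model answer starts from the drawing of the step: `[CuH:4]<-1<-2(<-[P](CC[P]1(C(C)C)C(C)C)(C(C)C)C(C)C)<-[CH:3]([C@@H]1CC(c3c(ccc(Cl)c3)N1C(OC)=O)=O)=[CH2:1]2>>[Cu:4]<-1([CH2:1][CH2:3][C@H]2N(c3ccc(Cl)cc3C(=O)C2)C(OC)=O)<-[P](C(C)C)(C(C)C)CC[P]1(C(C)C)C(C)C`. What happens here is the shift of a hydride from copper to the inner carbon of a bound alkene. In the starting form, Cu4 holds H4 as a hydride and C3-C1 as a side-on alkene. The ligands of Cu4 at the start include bis(diisopropylphosphino)ethane. Both phosphorus atoms of this ligand attach to Cu4 and close a five-membered ring with the metal. C1 is the end carbon of the alkene, a methylene. C3 carries a six-membered ring that holds a ketone and a nitrogen, is fused to a chlorinated benzene ring, and has a methoxycarbonyl group on that nitrogen. Which atoms change partners? In the drawing C3-H4 forms while Cu4-H4 and Cu4-C3 break. The neural network potential OrbMol v2 provided structures and energies; the potential was trained to reproduce ωB97M-V/def2-TZVPD, and a small network, taught at that level on copper hydride insertions that leave copper on the inner carbon and on like steps at other metals, but on none that leave copper on the end carbon, corrected both geometries and energies. Three questions remain open in the drawing. What settled which alkene carbon takes H4? The drawing fixed the direction of addition, the calculation did not find it, and the direction that puts Cu4 on C3 is not covered here. Was another site of the molecule examined? No other reactive group of the molecule was tried. Which spin state applies? All three points were calculated with paired spins, as a singlet. This is a single step of the cycle, from a complex treated as already formed. Now for the shape at the three points. The hydride contact comes first. Cu4-H4 is 1.59 Å in the starting form and 1.61 Å at the top of the barrier. Next comes the side-on hold of the alkene. In the starting form Cu4-C3 is 2.15 Å, at the top of the barrier 2.09 Å, and C3-C1 is 1.36 Å in the starting form and 1.42 Å at the top of the barrier. The forming contact is the last length to read. At the top of the barrier C3-H4 stands at 1.64 Å. In the final form, Cu4 is bonded to C1, and C3 carries the former H4 beside its ring. No bond lengths are quoted for the end, as too few were checked. The energies complete the answer. Barriers count from the starting minimum, as gas-phase electronic energy. The step passes through a saddle point 8.1 kcal/mol above the start. A single initial conformer stands behind the barrier. The step ends 17.6 kcal/mol below its start. Zero-point energy is left out of the electronic energies, while a hydrogen moves in this step.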